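`C[N+:1](=[CH2:8])[CH-:5][C:6]1=[C:2]([CH3:4])CCCC1`

H4-C8 has to be made and H4-C4 has to be broken in `C[N+:1](=[CH2:8])[CH-:5][C:6]1=[C:2]([CH3:4])CCCC1>>C[N:1]([CH3:8])/[CH:5]=[C:6]1/CCCC[C:2]1=[CH2:4]`.

The step drawn here, read from left to right, is a [1,6] shift of hydrogen from a methyl group, cis to the dipole on the far carbon of the vinyl group, to the methylene end of a vinyl azomethine ylide, giving an N-methyl-1-aminodiene.

What stands on the left? The reactant is a neutral molecule overall that holds a six-membered carbon ring. N1 bears the formal plus charge and C5 the formal minus charge. C8 is a methylene carbon, double-bonded to N1. C4 is the carbon of the methyl group on C2, and H4 is one of its three hydrogens.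

What stands on the right? The product carries no formal charges, and N1 is an amine nitrogen. C8 now holds the former H4 and is a methyl group on N1. C4, with H4 gone, is a methylene end on C2.

What links the two reacting carbons? The chain C4, C2, C6, C5, N1, C8 runs between them, and H4 passes from one end of it to the other.

Which further bonds differ in the drawing? N1-C8 drops to a single bond. C6-C5 rises to a double bond. C2-C6 drops to a single bond. C4-C2 rises to a double bond. On the product side, C6-C5 and C4-C2 both lie outside the ring, at neighbouring ring atoms.

Both reaction energies are taken between the reactant and the product, each at its lowest located minimum, the reactant side's energy being taken off the product side's; in this class one molecule becomes another; energies, geometries and harmonic frequencies alike come from B3LYP-D3(BJ)/def2-SVP, gas phase.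

This step has an electronic reaction energy of -21.2 kcal/mol; with zero-point energy it stands at -20.1 kcal/mol: a correction of +1.1 kcal/mol.

The correction is a change in zero-point energy, the energy that every vibration keeps even at absolute zero: as many molecules leave as entered, and what changes is how stiff the vibrations are.

Over 17,607 computed steps of every class in which one molecule becomes another (up to 26 non-hydrogen atoms), the median correction is 0.0 kcal/mol, four in five from -0.9 kcal/mol to +1.9 kcal/mol; where no class is known, the rule by the count of molecules adds nothing to the electronic reaction energy; keep a margin of 1.9 kcal/mol.

In this one class 127 steps are counted: median correction +1.0 kcal/mol, four fifths of them between +0.6 kcal/mol and +1.6 kcal/mol; this step lies inside that range.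

On a further step of the class the estimate of the reaction energy with zero-point energy is its electronic reaction energy plus 1.0 kcal/mol, with a margin of 0.6 kcal/mol, that range's farthest reach from its median, which covers at least four in five of the counted steps; the two margins come from how far the corrections scatter; the error of the level itself is in neither; the class's margin, 0.6 kcal/mol, is more than half of its median correction's 1.0 kcal/mol: the class's rule tells the sign of the correction rather than its size.

On this step the rule by the count of molecules adds nothing: -21.2 kcal/mol against -20.1 kcal/mol computed, 1.1 kcal/mol apart, inside the count's margin of 1.9 kcal/mol.

With the class's median instead, -21.2 kcal/mol plus 1.0 kcal/mol makes -20.2 kcal/mol, 0.1 kcal/mol away from the computed -20.1 kcal/mol, inside the class's margin of 0.6 kcal/mol; on this step the class's rule is the closer of the two.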